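`Cc1ccc(C[S@@+]([O-])c2nc3c([C:6](C)=[O:4])scc3[nH]2)nc1.[FeH2:3]<-1<-2(<-[C-]#[O+])<-[P:8](CC[NH:9]1CC[P:7]2(C(C)C)C(C)C)(C(C)C)C(C)C`

Your ketone is an acetyl group, with C6-O4 as its carbonyl, bound to a thiophene ring fused to an imidazole ring; that imidazole carries a sulfinyl group, and a methylene links the sulfur to a methylpyridine. The drawing keeps this partner apart from the iron, and here is the step you asked about: `Cc1ccc(C[S@@+]([O-])c2nc3c([C:6](C)=[O:4])scc3[nH]2)nc1.[FeH2:3]<-1<-2(<-[C-]#[O+])<-[P:8](CC[NH:9]1CC[P:7]2(C(C)C)C(C)C)(C(C)C)C(C)C>>Cc1ccc(C[S@@+]([O-])c2nc3c([C@H:6](C)[O-:4])scc3[nH]2)nc1.[FeH+:3]<-1<-2(<-[NH:9](CC[P:7]2(C(C)C)C(C)C)CC[P:8]1(C(C)C)C(C)C)<-[C-]#[O+]`. The drawing shows a hydride transfer from iron to a carbonyl carbon, which gives an ion pair. Read the metal next: in the starting complex Fe3 carries carbon monoxide and an amine pincer with two diisopropylphosphino arms. Fe3 also holds H3a and H3b, and N9 of the pincer holds H9. A neural network potential named OrbMol v2 provided the energies and structures. Which atoms change partners? As drawn, C6-H3a forms, and Fe3-H3a breaks. In the drawn end form, C6 carries the former H3a and a methyl group, O4 bears the negative charge, and Fe3 bears the positive charge and keeps H3b. The drawing leaves three questions open. Does H3a leave Fe3 completely? Does H9 stay on N9? Do the two ions drift apart?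

Now take the three points in turn. The two molecules make up a single complex at the start. Bond lengths at the start and the end are left out, as too few were checked. C6-H3a is 1.61 Å at the top, and Fe3-H3a is 1.66 Å at the top. At the top O4-C6 reads 1.26 Å, and O4···H9 is 1.90 Å at the top. At the top N9-H9 is 1.03 Å. Around the iron, at the top Fe3-N9 measures 2.06 Å, and Fe3-P8 comes to 2.19 Å at the top. Fe3-P7 is 2.22 Å at the top, and Fe3-H3b is 1.54 Å at the top. At the end H9 is still on N9 and holds O4, and the two ions lie together as a pair. At the end H3a still bridges to Fe3, although the drawing gives no bond.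

That leaves the energies. All three points were computed with paired spins, as a singlet. OrbMol v2 imitates ωB97M-V/def2-TZVPD, and a small network trained at that level on like steps corrected the electronic energies. The electronic energies hold no zero-point energy, and a hydrogen moves in this step. Barriers are counted from the starting minimum, as gas-phase electronic energy. The path carries an 8.7 kcal/mol barrier. A single conformer and arrangement of the partners was followed, and a lower one may exist. Counted from the start, the final form is 4.1 kcal/mol higher. The ion pair then faces a barrier of 4.6 kcal/mol for the way back.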